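I start where the forecaster started. It had the structures and the bonds that change. It had no number from the calculation: no energy, no length, no bond order. So I begin with the drawing, as it did.

The step is `C[Si](C)(C)C[CH2:1][CH2:3][Se@:7](C)=[O:8]>>C[Se:7][OH:8].C[Si](C)(C)C[CH:1]=[CH2:3]`.

As drawn, from left to right, this step is a selenoxide syn elimination.

I read the atoms. Se7 carries a methyl group and O8. Se7 is joined to C3, and C3 is joined to C1. C1 carries H1 and a trimethylsilylmethyl group. Now I read the changes. H1-O8 forms. H1-C1 breaks. C3-Se7 breaks. C1-C3 rises to a double bond, and Se7-O8 drops to a single bond. So H1 moves from C1 to O8, and the fragment with Se7 leaves.

Now the forecast, before any number. The forecaster reasoned that the carbon-silicon bond next to C1 would ease the loss of H1. It reasoned that this help should bring the barrier down somewhat. It also reasoned that the methyl group on Se7 would give no aryl stabilization. That should keep the barrier from being very low. From those two effects the forecaster inferred a figure for the barrier. The forecaster expected C3-Se7 to be stretched past its normal length at the transition state, though not gone. It expected H1-C1 to be extended too, with H1 on its way to O8. The forecaster concluded that a step releasing energy, with its bond changes partly done, should have a central transition state.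

That is the whole forecast. I turn to the calculation and take the energy first. The level is ωB97M-V/def2-TZVP//B3LYP-D3(BJ)/def2-SVP in the gas phase and the energies are given in free energy (low modes after Grimme, 1 M), unless something else is named; a barrier is counted from the minimum at the reactant end of the path.

The climb comes out as a 23.8 kcal/mol barrier in free energy (low modes after Grimme, 1 M) above the minimum at the reactant end of the path at ωB97M-V/def2-TZVP//B3LYP-D3(BJ)/def2-SVP in the gas phase. The blind forecast of 21.0 kcal/mol for the barrier in free energy (low modes after Grimme, 1 M) above the minimum at the reactant end of the path at ωB97M-V/def2-TZVP//B3LYP-D3(BJ)/def2-SVP in the gas phase came out 2.8 kcal/mol too low. For the step as a whole, the calculation has a reaction energy in free energy (low modes after Grimme, 1 M) between the minima at the two ends of the path at ωB97M-V/def2-TZVP//B3LYP-D3(BJ)/def2-SVP in the gas phase that comes to -8.6 kcal/mol.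

Is this a true saddle point? The optimised structure has a single imaginary frequency of 1007i cm-1. I ask what moves in that mode. Of the stretching of the three forming and breaking bonds in the imaginary mode, H1-O8 makes up 53%. Of the stretching of the three forming and breaking bonds in the imaginary mode, H1-C1 makes up 47%. Of the stretching of the three forming and breaking bonds in the imaginary mode, C3-Se7 makes up 0%. The path runs in one stage.

Now the geometry, one bond at a time. I take the bond that loses its hydrogen. The calculation has H1-C1 at 1.10 Å at the reactant end of the path. The optimised saddle point has H1-C1 at 1.31 Å at the transition state. The forecast of 1.35 Å for H1-C1 came out 0.04 Å too long, which counts as a hit.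

The bond to selenium comes next. Its starting value is C3-Se7 at 1.99 Å at the reactant end of the path. In the saddle structure I find C3-Se7 at 2.50 Å at the transition state. The forecast of 2.35 Å for C3-Se7 came out 0.15 Å too short, which counts as a hit.

One bond remains, the one that forms. The computed structure has H1-O8 at 1.31 Å. Its final value is H1-O8 at 0.98 Å at the product end of the path.

Lengths are done. I move to the electrons. The charges are IAO charges and the bond orders are of Wiberg's kind, in the IAO basis, at B3LYP-D3(BJ)/def2-SVP. I look at selenium and keep both ends of the comparison in view. Se7 comes with a charge of 1.09 e on Se7 at the reactant end of the path, and then a charge of 0.69 e on Se7 at the transition state. I do the same for the oxygen. O8 comes with a charge of -0.88 e on O8 at the reactant end of the path, and then a charge of -0.72 e on O8 at the transition state.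

The last question is how far each bond has come. H1-O8 has covered 46% of the way to its product bond order. H1-C1 has covered 48% of the way to its product bond order. C3-Se7 has covered 48% of the way to its product bond order. The three forming and breaking bonds have made 47% of their change in bond order on average. The blind forecast that the transition state would be central holds: the transition state is central.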